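`C[c:11]1[n:8][n:5][cH:7][n:9][n:6]1.CC(C)(C)[C:3]#[CH:4]>>CC(C)(C)[C:3]1=[CH:4][C@@:11]2(C)[N:8]=[N:5][C@@H:7]1[N:9]=[N:6]2`

`C[c:11]1[n:8][n:5][cH:7][n:9][n:6]1.C[Si](C)(C)[C:3]#[CH:4]>>C[Si](C)(C)[C:3]1=[CH:4][C@:11]2(C)[N:8]=[N:5][C@H:7]1[N:9]=[N:6]2`

The two reactions shown share their class: either one, taken from left to right as drawn, is a Diels-Alder reaction of an azine with an alkyne.

The single change between the two structures is the group on C3: a tert-butyl group in the tert-butyl member, a trimethylsilyl group in the trimethylsilyl member. On the left-hand side of each reaction stand two molecules. One, common to both members, is a six-membered azine ring running C11, N8, N5, C7, N9, N6, with a methyl group on C11 and a hydrogen on C7. The other is a terminal alkyne, C3 triply bonded to C4, with a hydrogen on C4. The right-hand side is one bicyclic molecule in which bridgeheads C11 and C7 are joined by three two-atom bridges: N8 and N5, N6 and N9, C4 and C3. Two new bonds appear, C11-C4 and C7-C3, and none is lost. C4-C3 is a double bond on the right-hand side. N8-N5 and N6-N9 are double bonds there, and C11-N6, C11-N8, N5-C7 and N9-C7 are single bonds. The changed group sits on C3, one of the atoms whose bonds change, on the left-hand side and stays there on the right-hand side, next to C7.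

Both reaction energies are defined alike: the difference between the separate, relaxed molecules of the two sides, with the left-hand side subtracted; gas phase and electronic energy are common to the four reaction energies; the same structures, those optimised at B3LYP-D3(BJ)/def2-SVP, are used at both levels; reaction energies are ranked with their signs, the more negative being the lower, and not ranked at 1.0 kcal/mol or less apart.

Taken at B3LYP-D3(BJ)/def2-SVP, the reaction energy is -40.6 kcal/mol in the tert-butyl member's case and -36.3 kcal/mol in the trimethylsilyl member's: the tert-butyl member is lower in reaction energy by 4.3 kcal/mol.

The reaction energies at ωB97M-V/def2-TZVP are -40.3 kcal/mol (the tert-butyl member) and -34.4 kcal/mol (the trimethylsilyl member), so that the tert-butyl member lies 5.9 kcal/mol lower.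

The difference, the trimethylsilyl member's reaction energy less the tert-butyl member's, is itself a reaction energy: that of a formal exchange, the trimethylsilyl member's reaction run forwards and the tert-butyl member's run backwards.

The shifts from B3LYP-D3(BJ)/def2-SVP to ωB97M-V/def2-TZVP are +0.3 kcal/mol (the tert-butyl member) and +1.9 kcal/mol (the trimethylsilyl member); the difference reads +4.3 kcal/mol at B3LYP-D3(BJ)/def2-SVP and +5.9 kcal/mol at ωB97M-V/def2-TZVP and so changes by 1.6 kcal/mol.

Within the class (100 counted pairs from 84 reactions), the median shift of a reaction energy is 1.0 kcal/mol in size, the median change of a difference 0.9 kcal/mol; eight in ten differences change by 1.2 kcal/mol or less; a lower member is named at B3LYP-D3(BJ)/def2-SVP in 82 pairs; at ωB97M-V/def2-TZVP that member stays lower in 71, gives way in none, and the call is too close in 11; this pair was itself counted for the class.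

Looking ahead to the next pair of this class, take the difference as it stands at B3LYP-D3(BJ)/def2-SVP and use that value at ωB97M-V/def2-TZVP: eight pairs out of ten stay within 1.2 kcal/mol; of the 82 ranked pairs the ranking survives in 71; for a single reaction energy the median shift is 1.0 kcal/mol: above a difference's 0.9 kcal/mol, yet under twice that; whether either level is right in itself, these counts do not say.

This pair: a change of 1.6 kcal/mol in the difference, outside the 1.2 kcal/mol that covers eight pairs in ten; at B3LYP-D3(BJ)/def2-SVP as at ωB97M-V/def2-TZVP, the lower reaction energy belongs to the tert-butyl member.

How often such an estimate holds was counted on some computed cases of the class; for further cases it may hold less often.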